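Look at the groups on the reacting atoms in `CC(=O)/[CH:3]=[CH:2]/[CH:7]=[CH2:4].C1CC([CH:6]=[O:1])C1>>CC(=O)[C@@H:3]1[CH:2]=[CH:7][CH2:4][C@@H:6](C2CCC2)[O:1]1`: C3 carries an acetyl group, C4 is a bare methylene end, and C6 is an aldehyde carbon bearing a cyclobutyl ring and double-bonded to O1. The step drawn here, read from left to right, is a hetero-Diels-Alder reaction of a diene with a heterodienophile. Which bonds change? C4-C6 forms and C3-O1 forms, so a ring closes. C7-C2 rises to a double bond, while C4-C7, C2-C3 and C6-O1 each drop to a single bond. The product holds a six-membered ring with one oxygen in it.

What would you predict from the structures alone? The forecaster reasoned that the acetyl group would pull density out of the diene. It judged the unactivated aldehyde to be only a moderate acceptor. The orbital gap should stay wide, and the barrier should lie above that of an ordinary carbocyclic cycloaddition between matched partners. For the overall energy, the forecaster reasoned that two pi bonds would give way to two new single bonds, one of them a strong carbon-oxygen bond. That should release energy, but the conjugation of the acetyl group with the diene would be lost. The net release should be smaller than in an all-carbon cycloaddition.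

So how high is the barrier? Here the level is ωB97M-V/def2-TZVP//B3LYP-D3(BJ)/def2-SVP in the gas phase, energies are told in electronic energy and a barrier is measured from the separated molecules, save where something else is named. Counted that way, the calculation gives a 26.2 kcal/mol barrier above the separated molecules, in electronic energy at ωB97M-V/def2-TZVP//B3LYP-D3(BJ)/def2-SVP in the gas phase. The blind forecast of 30.0 kcal/mol for the barrier in electronic energy above the separated molecules at ωB97M-V/def2-TZVP//B3LYP-D3(BJ)/def2-SVP in the gas phase came out 3.8 kcal/mol too high.

From where do you count, though? The two partners can also start from the complex they form, and from there the climb comes out as a 29.5 kcal/mol barrier above the complex of the two partners, in electronic energy at ωB97M-V/def2-TZVP//B3LYP-D3(BJ)/def2-SVP in the gas phase. And how far apart do the two starting points lie at the level of the geometries? Counted from the complex of the two partners the barrier in electronic energy at B3LYP-D3(BJ)/def2-SVP in the gas phase is 4.6 kcal/mol higher than counted from the separated molecules. One caution: in a basis of this size each partner borrows the other's basis functions once the two are close, which lowers the complex and the transition state by a few kcal/mol against the separated molecules (basis-set superposition).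

Now keep the geometries and change the method. Side by side, the barrier in electronic energy above the separated molecules in the gas phase, always with the saddle point and the minima on both sides as optimised at B3LYP-D3(BJ)/def2-SVP, comes to 21.3 kcal/mol at B3LYP-D3(BJ)/def2-SVP, 21.1 kcal/mol at B3LYP-D3(BJ)/6-31G(d), 25.3 kcal/mol at M06-2X/6-311+G(d,p), 28.0 kcal/mol at ωB97X-D/def2-TZVP and 26.2 kcal/mol at ωB97M-V/def2-TZVP. What does each shift come to? With B3LYP-D3(BJ)/def2-SVP as the reference, B3LYP-D3(BJ)/6-31G(d)//B3LYP-D3(BJ)/def2-SVP moves the barrier, counted from the separated molecules, by no more than 0.2 kcal/mol, in electronic energy in the gas phase: the two values count as about the same. Next, with B3LYP-D3(BJ)/def2-SVP as the reference, M06-2X/6-311+G(d,p)//B3LYP-D3(BJ)/def2-SVP gives a barrier, counted from the separated molecules, that is 4.0 kcal/mol higher, in electronic energy in the gas phase. And for the third, with B3LYP-D3(BJ)/def2-SVP as the reference, ωB97X-D/def2-TZVP//B3LYP-D3(BJ)/def2-SVP gives a barrier, counted from the separated molecules, that is 6.7 kcal/mol higher, in electronic energy in the gas phase.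

Where does the step lead? The path closes with a -22.6 kcal/mol reaction energy between the minima at the two ends of the path, in electronic energy at ωB97M-V/def2-TZVP//B3LYP-D3(BJ)/def2-SVP in the gas phase. The geometry's own method gives a -19.3 kcal/mol reaction energy between the minima at the two ends of the path, in electronic energy at B3LYP-D3(BJ)/def2-SVP in the gas phase. The free molecules show a -26.1 kcal/mol reaction energy between the separate, relaxed molecules of the two sides, in electronic energy at ωB97M-V/def2-TZVP//B3LYP-D3(BJ)/def2-SVP in the gas phase. The blind forecast of -20.0 kcal/mol for the reaction energy in electronic energy between the separate, relaxed molecules of the two sides at ωB97M-V/def2-TZVP//B3LYP-D3(BJ)/def2-SVP in the gas phase came out 6.1 kcal/mol too high. The path computed for this step runs through the exo saddle point.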